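The trifluoromethyl member: `CS[C:8](=[S:1])[O:4][C@H:6](C=O)[CH2:3]C(F)(F)F>>CS[C:8]([SH:1])=[O:4].O=C/[CH:6]=[CH:3]/C(F)(F)F`

The ethyl member: `CC[CH2:3][C@@H:6](C=O)[O:4][C:8](SC)=[S:1]>>CC/[CH:3]=[CH:6]/C=O.CS[C:8](=[O:4])[SH:1]`

Each of the two reactions drawn here, read from left to right, is a Chugaev elimination.

The two structures differ in one group: the substituent on C3 is trifluoromethyl in the trifluoromethyl member and ethyl in the ethyl member, and everything else is drawn alike. Each reactant is a xanthate ester. C8 carries a methylthio group, a double bond to S1 and a single bond to O4. O4 is bonded to C6, a stereocentre that holds one hydrogen and an aldehyde group and is bonded to C3. C3 carries H3, a second hydrogen and the varied group. In both members the reacting atoms S1, C8, O4, C6, C3 and H3 form a ring of six atoms. H3-S1 forms, H3-C3 breaks and C6-O4 breaks. C3-C6 rises to a double bond, O4-C8 rises to a double bond and C8-S1 drops to a single bond. The varied group sits directly on a reacting atom, the carbon that gives up H3. Each member yields a trans unsaturated aldehyde with the varied group on C3 of its new double bond. The other product is common to both: a methylthio thiocarbonyl fragment, now with a carbonyl at C8 and a thiol at S1.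

The energies in both media rest on the geometries optimised in the gas phase; electronic energy and the level B3LYP-D3(BJ)/def2-SVP apply to every barrier here; for either member a barrier is the height above the reactant at its lowest located minimum; at 1.0 kcal/mol or less a gap counts as too close to call.

In the gas phase, the trifluoromethyl member has a barrier of 38.9 kcal/mol and the ethyl member one of 35.6 kcal/mol: the ethyl member has the lower barrier, by 3.3 kcal/mol.

For the trifluoromethyl member the barrier in a conductor-like polarizable continuum model of toluene is 38.5 kcal/mol, for the ethyl member it is 35.0 kcal/mol: the two lie 3.5 kcal/mol apart, and the ethyl member has the lower barrier.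

The change from the gas phase to the conductor-like model of toluene moves the trifluoromethyl member's barrier by -0.4 kcal/mol and the ethyl member's by -0.6 kcal/mol; the gap, the ethyl member's barrier less the trifluoromethyl member's, goes from -3.3 kcal/mol to -3.5 kcal/mol: a move of 0.2 kcal/mol.

Taking the counted pairs of the class together, 117 pairs of 137 reactions, the same change of medium moves a barrier by 0.8 kcal/mol in the median and a pair's gap by 0.3 kcal/mol, sizes without sign; eight of ten gaps move by 0.7 kcal/mol or less; among the 85 pairs with a called gap in the gas phase the order is the same in the conductor-like model of toluene for 78, the other way round for none and too close to call for 7; this pair is one of those counted.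

Turning to a further pair of the class, carry the gap over from the gas phase to the conductor-like model of toluene unchanged and allow 0.7 kcal/mol, which covers eight cases of ten; a single barrier is another matter: its median move, 0.8 kcal/mol, is at least twice the gap's, 0.3 kcal/mol; what is counted is what the change of medium does to a pair's gap, not the error of the continuum model.

The gap of this pair moves by 0.2 kcal/mol, which lies within the 0.7 kcal/mol that covers eight cases of ten; the pair's order holds: the ethyl member has the lower barrier in the gas phase and in the conductor-like model of toluene.

How often such an estimate holds was counted on some computed cases of the class; for further cases it may hold less often.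

With the geometries unchanged, a better level, ωB97M-V/def2-TZVP, gives gas-phase barriers of 45.8 kcal/mol for the trifluoromethyl member and 42.9 kcal/mol for the ethyl member.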